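Do the two new bonds of this step close in one motion, or does one of them run ahead of the other? Let us write the step on the board and read it slowly: `C[CH:3]=[N+:1]=[N-:2].CC[C:8](C)=[S:6]>>CC[C@:8]1(C)[N:2]=[N:1][C@H:3](C)[S:6]1`. As drawn, from left to right, this step is a 1,3-dipolar cycloaddition of a diazo compound to a thiocarbonyl group. Partner A is `C[CH:3]=[N+:1]=[N-:2]`, which bears N1, N2 and C3, and partner B is `CC[C:8](C)=[S:6]`, which bears S6 and C8.

We start at the reacting atoms. C3 is the end carbon of partner A; it carries a methyl group and a hydrogen, and it is joined to N1, which is joined in turn to the terminal N2. In partner B, C8 carries a methyl group and an ethyl group and is double-bonded to S6. Comparing the two sides of the arrow, we see that C3-S6 forms and N2-C8 forms, so two bonds are new. The product is a ring of five atoms, running S6, C3, N1, N2, C8 and back to S6. C3-N1 drops to a single bond, and S6-C8 drops to a single bond. N1-N2 is drawn double on both sides, so the drawing alone leaves it as an open question. In the product, C3 and C8 each bear four different groups.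

How long are the new bonds at the saddle point, which partner gives electrons, and what does each partner pay to reach that shape? The optimised structure has C3-S6 at 2.52 Å and N2-C8 at 2.25 Å at the transition state, with a single imaginary frequency of 310i cm-1. For scale, the same path has C3-S6 at 1.84 Å at the product end of the path and N2-C8 at 1.48 Å.

For the next question we fix our terms: by bond order is meant the Wiberg bond order in the IAO basis, by charge the IAO charge, at B3LYP-D3(BJ)/def2-SVP. How far has each new bond come? C3-S6 has made 29% of its change in bond order at the transition state, and N2-C8 has made 28% of its change in bond order. Does one of them run ahead? At the transition state, C3-S6 and N2-C8 are about equally far along, and along the path C3-S6 and N2-C8 change together. Along the path the bonds change in one stage, and this is an early transition state. What of the bonds already in place, N1-N2 among them? The calculation has C3-N1 with a bond order of 1.35 at the transition state, S6-C8 with a bond order of 1.54 and N1-N2 with a bond order of 2.26.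

Which partner gives electrons? Partner A has given up 0.17 e of charge at the transition state, and partner B has taken up 0.17 e of charge at the transition state. The orbitals of the two partners come next: the gap from the HOMO of partner B to the LUMO of partner A at B3LYP-D3(BJ)/def2-SVP, 4.6 eV, is larger than the gap from the HOMO of partner A to the LUMO of partner B at B3LYP-D3(BJ)/def2-SVP, 3.8 eV.

Before any energy goes on the board, one convention: unless something else is named, an energy here is an electronic energy at ωB97M-V/def2-TZVP on geometries from B3LYP-D3(BJ)/def2-SVP in the gas phase, and a barrier is counted from the separated molecules. What does it cost to bend each partner into shape? The electronic distortion energy of partner B at B3LYP-D3(BJ)/def2-SVP in the gas phase, 4.3 kcal/mol, is smaller than that of partner A, 12.2 kcal/mol. Once both are bent, the calculation finds an electronic interaction energy of -17.7 kcal/mol between the two distorted partners at the transition state at B3LYP-D3(BJ)/def2-SVP in the gas phase.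

How high is the climb to the saddle point? As computed, the barrier in electronic energy above the separated molecules in the gas phase, always with the saddle point and the minima on both sides as optimised at B3LYP-D3(BJ)/def2-SVP, comes to 3.4 kcal/mol at ωB97X-D/6-311+G(d,p), 5.1 kcal/mol at ωB97X-D/def2-TZVP and 2.2 kcal/mol at ωB97M-V/def2-TZVP. Where does the step end? The calculation ends it with a -40.0 kcal/mol reaction energy in electronic energy between the separate, relaxed molecules of the two sides at ωB97M-V/def2-TZVP//B3LYP-D3(BJ)/def2-SVP in the gas phase.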